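Two bonds have to be made and one has to be broken in the reaction `C[C:9](=O)[CH:1](C)O[C:4](O)=[O:5]>>C[C:9](=O)[O:5][C:4]1(O)O[CH:1]1C`. C1-C4 and C9-O5 form, C1-C9 breaks, and C4-O5 drops to a single bond. This discussion concerns one step on one computed path, read from the reactant end to the product end.

The reactant `C[C:9](=O)[CH:1](C)O[C:4](=[O:5])O` deserves a close reading. C1 carries a hydrogen, a methyl group, the acetyl carbon C9 and an oxygen. That oxygen links C1 to C4, and C4 also bears a hydroxyl group and the doubly bonded O5. In the product `C[C:9](=O)[O:5][C:4]1(O)O[CH:1]1C`, C9 still has its methyl group and its doubly bonded oxygen, but its other partner is O5, so the acetyl group has moved from C1 to O5. C4 now has four single bonds: to the hydroxyl oxygen, to O5, to C1 and to the oxygen that linked it to C1 in the reactant. C1, C4 and that oxygen make up a ring of three atoms.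

At the transition state, the reacting atoms form a ring of four atoms: C1, C4, O5 and C9. Each of the four changing bonds joins two neighbours in that ring. The structures leave several matters open. Where on the path does the transition state lie? How high is it? And do the bonds change together or one after the other?

Barriers are counted from the minimum at the reactant end of the path; unless something else is named they are given in electronic energy, in the gas phase, at B3LYP-D3(BJ)/def2-SVP. Throughout, by bond order is meant the Wiberg bond order in the IAO basis.

The atoms to watch are C1, C4, C9 and O5, through the three distances C1-C4, C9-O5 and C1-C9. In the calculation, 26% into the stretch of the path in which the bonds change, the electronic energy at B3LYP-D3(BJ)/def2-SVP in the gas phase stands at 53.2 kcal/mol above the minimum at the reactant end of the path; C1-C4 is 2.11 Å long (bond order 0.03), C9-O5 is 1.87 Å long (0.24), C1-C9 is 1.87 Å long (0.73).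

The next place to look is the saddle point that separates the two ends of the path. The transition state comes at 57% of the stretch of the path in which the bonds change, and judged by how far the bond changes have come, the transition state is central. For this saddle point the calculation has a barrier in electronic energy above the minimum at the reactant end of the path at B3LYP-D3(BJ)/def2-SVP in the gas phase that comes to 83.3 kcal/mol. Beside it stands a barrier in electronic energy above the minimum at the reactant end of the path at ωB97M-V/def2-TZVP//B3LYP-D3(BJ)/def2-SVP in the gas phase that comes to 83.2 kcal/mol.

That leaves the matter of sequence: is this one event or a series of separate events? Along the path the bonds change in one stage. The three bonds can also be set side by side at the saddle point. At the transition state, C1-C4 is less advanced than C9-O5, and C1-C9 is further along than C1-C4 at the transition state. At the transition state, C1-C9 and C9-O5 are about equally far along. Where on the path does each bond pass the middle of its own change? C9-O5 reaches half of its change at 47% of the stretch of the path in which the bonds change, C1-C9 reaches half of its change at 48% of that stretch, and C1-C4 reaches half of its change at 63% of that stretch.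

The same three distances deserve one more look on the far side of the saddle point, with the ring of four atoms still the place to watch. Next, 74% into the stretch of the path in which the bonds change, the electronic energy at B3LYP-D3(BJ)/def2-SVP in the gas phase stands at 74.2 kcal/mol above the minimum at the reactant end of the path; C1-C4 is 1.72 Å long (bond order 0.68), C9-O5 is 1.46 Å long (0.82), C1-C9 is 2.37 Å long (0.09). The point at 74% of that stretch is not the path's end: its energy stands 40.9 kcal/mol above the minimum at the product end of the path. The reaction comes with a 33.3 kcal/mol reaction energy in electronic energy between the minima at the two ends of the path at B3LYP-D3(BJ)/def2-SVP in the gas phase.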